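Take the bonds first, in the step `[CuH:4]<-1<-2(<-[P:2](C)(C)CC[P]2(C)C)<-[CH2:3]=[CH:5]1[C@H]1ON=C(NC(=O)/C(C#N)=N/OC)C1>>[Cu:4]<-1(<-[P:2](C)(C)CC[P]1(C)C)[C@H:5]([C@H]1ON=C(NC(/C(=N/OC)C#N)=O)C1)[CH3:3]`. As the drawing has it, C3-H4 forms while Cu4-H4 and Cu4-C3 break. The step is the shift of a hydride from copper to the end carbon of a bound alkene. In the starting form copper carries H4 and holds the alkene side-on through C3 and C5. C3 bears only hydrogens besides its partner, while C5 bears one hydrogen and a five-membered ring built from a bonded oxygen and nitrogen and three carbons. That ring in turn carries an amide whose acyl end holds a nitrile and a methoxy oxime. A neural network potential named OrbMol v2 yielded structures and energies; OrbMol v2 approximates ωB97M-V/def2-TZVPD, and a small network trained at this level on like steps corrected energies and geometries alike. What else holds on to the metal besides the alkene and H4? At the start Cu4 bears bis(dimethylphosphino)ethane. The chelate makes a five-membered ring with copper, and it stays on the metal through the step. Which alkene carbon takes H4? The drawing set the direction of addition, the calculation did not find it, and the direction with Cu4 on C3 is not part of this account. Does the hydride go for another group, such as the nitrile or the oxime, before it reaches the alkene? Whether the hydride would take another group of the molecule first was not examined. Which spin state applies? All three points were calculated as singlets. The walk through the three points opens with the hydrogen in motion. Cu4-H4 is 1.59 Å both at the start and at the saddle point, and C3-H4 is 1.77 Å in the transition state and 1.09 Å at the end. Copper and the alkene end that receives H4 come next. At the start Cu4-C3 is 2.11 Å, at the transition state 2.05 Å, at the end 2.82 Å. The alkene carbons follow. C5-C3 is 1.42 Å at the transition state, against 1.37 Å at the start and 1.53 Å at the end. The end form is a copper alkyl: C3 has become a methyl group, and C5 bears copper, that methyl group, one hydrogen and the ring. Cu4-C5 is 2.00 Å at the end, and at the transition state Cu4-P2 is 2.31 Å, at the end 2.28 Å. The energies complete the walk. Numbers mean gas-phase electronic energy, counted from the starting form. This step carries a barrier of 8.1 kcal/mol. One starting conformer underlies the barrier. The end lies 23.0 kcal/mol below the start, which leaves 31.1 kcal/mol for the reverse step. Zero-point energy is missing from the electronic energies, and a hydrogen moves in this step. Just this one step of the cycle was calculated.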